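`CCC(=O)[C:6]1=[CH:4][C@@H:8](c2ccccc2)[N:9]=[N:3][CH2:1]1>>CCC(=O)[C:6](/[CH:4]=[CH:8]/c1ccccc1)=[CH2:1].[N:9]#[N:3]`

`COC(=O)O[C:6]1=[CH:4][C@H:8](c2ccccc2)[N:9]=[N:3][CH2:1]1>>COC(=O)O[C:6](/[CH:4]=[CH:8]/c1ccccc1)=[CH2:1].[N:9]#[N:3]`

Each of the two reactions drawn here, read from left to right, is a retro-Diels-Alder loss of dinitrogen from a 3,6-dihydropyridazine to a diene.

Apart from the opposite handedness at C8, which is arbitrary since both enantiomers of each reactant react alike, one change separates the two drawings: the group on C6, which is propanoyl in the propanoyl member and methoxycarbonyloxy in the methoxycarbonyloxy member. In the propanoyl member the group's carbonyl carbon is bonded straight to C6. In the methoxycarbonyloxy member an oxygen is bonded to C6, with the carbonyl carbon beyond it. Each reactant is a six-membered ring; walk it as C1, N3, N9, C8, C4, C6 and back to C1. N3 and N9 are doubly bonded to each other, and so are C4 and C6. C1 is a methylene, and C8 carries a hydrogen and a phenyl group.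

The bond changes are the same for both members. C8-N9 breaks and C1-N3 breaks, and no new bond joins atoms that were apart. C4-C6 drops to a single bond, while C8-C4 and C6-C1 each rise to a double bond. N3-N9 ends as the triple bond of dinitrogen. As for the changed group, C6 has no bond to nitrogen to lose: it stands next to C1, which does lose one, and it is an end of both C4-C6 and C6-C1. The products in each member are dinitrogen and an open-chain diene, with a terminal methylene at C1, the varied group on C6, and the phenyl group at C8, drawn trans across C4 and C8.

Both media use one set of geometries, optimised in the gas phase; at 1.0 kcal/mol or less a gap counts as too close to call; both members' barriers are counted from the reactant at its lowest located minimum; every barrier below is an electronic energy at B3LYP-D3(BJ)/def2-SVP.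

In the gas phase the calculation gives 5.2 kcal/mol for the propanoyl member and 8.6 kcal/mol for the methoxycarbonyloxy member; between the two lies a gap of 3.4 kcal/mol, the propanoyl member being the lower.

In a conductor-like polarizable continuum model of toluene, the propanoyl member has a barrier of 5.4 kcal/mol and the methoxycarbonyloxy member one of 8.8 kcal/mol; between the two lies a gap of 3.4 kcal/mol, the propanoyl member being the lower.

The propanoyl member's barrier moves by +0.2 kcal/mol from the gas phase to the conductor-like model of toluene, the methoxycarbonyloxy member's by +0.2 kcal/mol; the gap, the methoxycarbonyloxy member's barrier less the propanoyl member's, stays at +3.4 kcal/mol: unchanged to the tenth.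

Taking the counted pairs of the class together, 315 pairs of 253 reactions, barriers move by 1.1 kcal/mol in the median, gaps by 0.2 kcal/mol, each taken without its sign; in eight of ten pairs the gap moves by 0.4 kcal/mol at most; among the 144 pairs with a called gap in the gas phase the order is the same in the conductor-like model of toluene for 127, the other way round for none and too close to call for 17; this pair is among those counted.

Should a further pair of this class come up, carry the gap over from the gas phase to the conductor-like model of toluene unchanged and allow 0.4 kcal/mol, which covers eight cases of ten; a barrier by itself moves by 1.1 kcal/mol in the median, at least twice as far as a gap (0.2 kcal/mol); these numbers are on the change of medium alone, not on how true the continuum model is.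

Here the gap moves by 0.0 kcal/mol, which is within the allowance of 0.4 kcal/mol; the propanoyl member has the lower barrier in the gas phase and in the conductor-like model of toluene alike: the order holds.

How often such an estimate holds was counted on some computed cases of the class; for further cases it may hold less often.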